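In `C=CC[N+:2](=[CH2:8])[O-:7].O=C1OC[CH:1]=[CH:3]1>>C=CC[N:2]1[CH2:8][C@@H:3]2C(=O)OC[C@@H:1]2[O:7]1`, the bonds to be made are C8-C3 and O7-C1, and C8-N2 and C3-C1 each drop to a single bond. As drawn, from left to right, this step is a 1,3-dipolar cycloaddition of a nitrone to an alkene. The nitrone `C=CC[N+:2](=[CH2:8])[O-:7]` has a formal positive charge on N2 and a formal negative charge on O7; C8 is a methylene end doubly bonded to N2, and N2 also carries an allyl group. Its partner `O=C1[CH:3]=[CH:1]CO1` is an unsaturated lactone, a five-membered ring in which C3 stands next to the carbonyl carbon and C1 next to the ring methylene carbon that bears the ring oxygen; C3 and C1 each carry one hydrogen. In the product `C=CC[N:2]1[CH2:8][C@@H:3]2C(=O)OC[C@@H:1]2[O:7]1`, N2, C8, C3, C1 and O7 make up a new five-membered ring that shares C3-C1 with the lactone ring. N2 and O7 carry no formal charge there, and C3 and C1 are stereocentres. One level serves throughout, B3LYP-D3(BJ)/def2-SVP, and the energies are electronic; no structure was relaxed in a solvent model: each such model acts on the gas-phase geometries as they are; a barrier is counted from the separated molecules. In a conductor-like polarizable continuum model of acetonitrile this step's barrier is 6.6 kcal/mol; in the SMD (solvation model based on density) continuum model of acetonitrile it is 6.2 kcal/mol: a change of -0.4 kcal/mol. With 513 steps of this class counted, this change of model moves the barrier by -0.6 kcal/mol in the median; -1.0 kcal/mol to -0.1 kcal/mol covers eight of ten steps; this step belongs to those counted and lies within that span. When a further step of the class is taken up, its barrier in the conductor-like model of acetonitrile less 0.6 kcal/mol stands for the one in the SMD model of acetonitrile; the margin that goes with the estimate is 0.5 kcal/mol, the span's greatest distance from the median; the margin is on the shift alone, not on how true either model is; at 0.5 kcal/mol the margin is over half of the median's 0.6 kcal/mol: the rule says which way the barrier shifts rather than how far. With this step's own numbers the rule reads 6.6 kcal/mol less 0.6 kcal/mol, or 6.0 kcal/mol, beside 6.2 kcal/mol computed in the SMD model of acetonitrile, and that leaves 0.2 kcal/mol, inside the margin; with nothing taken off the gap would be 0.4 kcal/mol.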